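`CCC(=O)/[C:10](=[C:3](\C)[N-:2][N+:5]#[C:8]C)[CH3:6]`

The bond to be made is H6-C8 and the bond to be broken is H6-C6, in the reaction `CCC(=O)/[C:10](=[C:3](\C)[N-:2][N+:5]#[C:8]C)[CH3:6]>>CCC(=O)[C:10](/[C:3](C)=[N:2]\[N:5]=[CH:8]\C)=[CH2:6]`. The step drawn here, read from left to right, is a [1,6] shift of hydrogen from a methyl group, cis to the dipole on the far carbon of the vinyl group, to the nitrile carbon of an N-vinyl nitrile imine, giving an azine. This shift is one of two rival steps of this nitrile imine, and this calculation does not show it to beat the other, ring closure to a 4H-pyrazole. The reactant is an open chain that carries formal charges on its two nitrogen atoms. C8 bears a methyl group and is joined by a triple bond to N5, which carries the formal positive charge. N5 is bonded to N2, which carries the formal negative charge. N2 is attached to C3, and C3 bears a methyl group and is joined by a double bond to C10. C10 bears two further groups: the methyl carbon C6, which holds H6, and a ketone carbonyl group whose other side is an ethyl group. The product is an azine with no formal charges. In it, C8 bears the former H6 beside its methyl group, and N5-C8 is a double bond. C3-N2 rises to a double bond, C10-C3 drops to a single bond, and C6-C10 rises to a double bond, with C6 now a methylene end. On geometries from B3LYP-D3(BJ)/def2-SVP throughout: electronic energies in the gas phase, with barriers from the reactant at its lowest located minimum. From B3LYP/def2-SVP to B3LYP-D3(BJ)/def2-SVP this step's barrier goes from 25.0 kcal/mol to 23.2 kcal/mol: by -1.8 kcal/mol. In its class the 99 steps computed alike have a median move of -2.5 kcal/mol; the middle eight tenths reach from -3.3 kcal/mol to -0.9 kcal/mol: this step lies inside that span. The barrier at B3LYP-D3(BJ)/def2-SVP of a next step computed alike is estimated by its barrier at B3LYP/def2-SVP with the class's median added, give or take 1.6 kcal/mol: in the class itself that held for eight of ten or more of the steps. This step's own barriers, 25.0 kcal/mol at B3LYP/def2-SVP and 23.2 kcal/mol at B3LYP-D3(BJ)/def2-SVP, differ by 1.8 kcal/mol; the sum comes to 22.5 kcal/mol with the median, 0.7 kcal/mol away: within the allowance. The 99 steps counted do not include this step.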